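What stands around the reacting atoms? The drawing has to answer that: `C[C:3]1=[CH:5][CH2:10][S:4](=O)(=O)[CH2:6][CH:1]=[C:2]1C1OCCO1>>C/[C:3]([CH:5]=[CH2:10])=[C:2](\C1OCCO1)[CH:1]=[CH2:6].O=[S:4]=O`. S4 carries two oxygens and sits in a seven-membered ring between two methylene carbons, C10 and C6. Next to C10 stands C5, which bears one hydrogen and is double-bonded to C3, and C3 carries a methyl group. Next to C6 stands C1, which bears one hydrogen and is double-bonded to C2, and C2 carries a five-membered ring with two oxygens in it. C3 and C2 are bonded to each other. On the right of the arrow, C10-S4 and C6-S4 are gone: two bonds break, and S4 leaves with its two oxygens as sulfur dioxide. In the chain that remains, C10-C5 rises to a double bond, C5-C3 drops to a single bond, C3-C2 rises to a double bond, C2-C1 drops to a single bond, and C1-C6 rises to a double bond.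

As drawn, from left to right, this step is a cheletropic loss of sulfur dioxide from a 2,7-dihydrothiepine 1,1-dioxide to a hexa-1,3,5-triene whose middle double bond is cis along the chain. In the triene that forms, the chain runs cis through the middle double bond, so the two other groups on that bond, one of them a methyl group, stand cis to each other; whether the bond is labelled E or Z depends only on the priority ranks of its groups.

What has to be known before anyone quotes a barrier for this step? How high is the saddle point, and above what? Does the figure stay put when the level of theory changes? Does a surrounding continuum move it? And where does the step end?

A height means nothing until its convention is named. The setting, unless another is named: electronic energy, ωB97M-V/def2-TZVP//B3LYP-D3(BJ)/def2-SVP, the gas phase; a barrier is measured from the reactant at its lowest located minimum. The calculation finds a 41.1 kcal/mol barrier in electronic energy above the reactant at its lowest located minimum at ωB97M-V/def2-TZVP//B3LYP-D3(BJ)/def2-SVP in the gas phase.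

Is the lowest minimum of the reactant the only place to count from? The minimum at the reactant end of the path is a starting point of its own. From there the climb comes out as a 40.0 kcal/mol barrier in electronic energy above the minimum at the reactant end of the path at ωB97M-V/def2-TZVP//B3LYP-D3(BJ)/def2-SVP in the gas phase.

Now keep the structures and ask what another level makes of them. One set of structures, the saddle point and the minima on both sides as optimised at B3LYP-D3(BJ)/def2-SVP, gives a barrier in electronic energy above the reactant at its lowest located minimum in the gas phase of 23.9 kcal/mol at B3LYP-D3(BJ)/def2-SVP, 23.9 kcal/mol at B3LYP/6-31G(d), 28.8 kcal/mol at B3LYP-D3(BJ)/def2-TZVP, 35.4 kcal/mol at ωB97X-D/6-311+G(d,p) and 41.1 kcal/mol at ωB97M-V/def2-TZVP. A shift needs a reference, and the sceptic takes the level at which the geometries were optimised. Against that reference, in electronic energy in the gas phase, the change from B3LYP-D3(BJ)/def2-SVP to B3LYP/6-31G(d)//B3LYP-D3(BJ)/def2-SVP moves the barrier, counted from the reactant at its lowest located minimum, by 0.0 kcal/mol, which counts as about the same. Next, in electronic energy in the gas phase, the change from B3LYP-D3(BJ)/def2-SVP to B3LYP-D3(BJ)/def2-TZVP//B3LYP-D3(BJ)/def2-SVP raises the barrier, counted from the reactant at its lowest located minimum, by 4.9 kcal/mol. Last of these three, in electronic energy in the gas phase, the change from B3LYP-D3(BJ)/def2-SVP to ωB97X-D/6-311+G(d,p)//B3LYP-D3(BJ)/def2-SVP raises the barrier, counted from the reactant at its lowest located minimum, by 11.5 kcal/mol.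

And what do the surroundings do to the height? The barrier, counted from the reactant at its lowest located minimum, rises by 1.3 kcal/mol on the way from the gas phase into a conductor-like polarizable continuum model of acetonitrile, at B3LYP-D3(BJ)/def2-SVP, in electronic energy. In the second model, the barrier, counted from the reactant at its lowest located minimum, rises by 1.1 kcal/mol on the way from the gas phase into the SMD (solvation model based on density) continuum model of acetonitrile, at B3LYP-D3(BJ)/def2-SVP, in electronic energy. In the third, the barrier, counted from the reactant at its lowest located minimum, moves by 0.8 kcal/mol, which counts as about the same, on the way from the gas phase into a conductor-like polarizable continuum model of toluene, at B3LYP-D3(BJ)/def2-SVP, in electronic energy. In the fourth, the barrier, counted from the reactant at its lowest located minimum, moves by 0.3 kcal/mol, which counts as about the same, on the way from the gas phase into the SMD (solvation model based on density) continuum model of toluene, at B3LYP-D3(BJ)/def2-SVP, in electronic energy.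

Where does the step lead? The calculation has a reaction energy of 26.2 kcal/mol in electronic energy between the minima at the two ends of the path at ωB97M-V/def2-TZVP//B3LYP-D3(BJ)/def2-SVP in the gas phase. The geometry's own level has a reaction energy of 16.6 kcal/mol in electronic energy between the minima at the two ends of the path at B3LYP-D3(BJ)/def2-SVP in the gas phase.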